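Bonds to sort out in `[CH:3]#[CH:1].CO[B:6](OC)[Cl:2]>>CO[B:6](OC)/[CH:3]=[CH:1]\[Cl:2]`: C3-B6 and C1-Cl2 are new on the product side, and B6-Cl2 is gone. As drawn, from left to right, this step is a haloboration of an alkyne, boron and the halogen adding to one side over four centres. Two molecules stand on the left, one on the right. Ethyne, `[CH:3]#[CH:1]`, has C3 and C1 joined by a triple bond, and its two carbons are alike as drawn. The boron compound, `CO[B:6]([Cl:2])OC`, is chlorodimethoxyborane: B6 carries Cl2 and two methoxy groups, each bound through oxygen. The product, `CO[B:6](/[CH:3]=[CH:1]\[Cl:2])OC`, is a chloroethene with a dimethoxyboryl group. C3 carries B6 and one hydrogen; C1 carries Cl2 and one hydrogen. C3-C1 is a double bond there, where ethyne has the triple bond. Boron has traded its halogen for a carbon neighbour, and the chlorine sits on the carbon at the other end of the alkene. Across C3-C1, B6 and Cl2 stand cis as drawn. For both reaction energies the reactant side's energy is taken off the product side's: a difference between the separate, relaxed molecules of the two sides; the class is one in which two molecules become one; the geometries, the harmonic frequencies and the energies all come from one level, B3LYP-D3(BJ)/def2-SVP in the gas phase. This step's reaction energy: -20.2 kcal/mol in electronic energy, -16.7 kcal/mol with zero-point energy; the correction is +3.5 kcal/mol. Zero-point energy is what vibrations hold even at absolute zero; two molecules end as one, so free motion has turned into further vibrations, and the product side holds more zero-point energy. Class aside, over 22,029 computed steps in which two molecules become one, none larger than 28 non-hydrogen atoms, the corrections centre on a median of +4.5 kcal/mol, with four in five between +3.4 kcal/mol and +5.6 kcal/mol; a step of an unknown class can go by this: add 4.5 kcal/mol to its electronic reaction energy, give or take 1.1 kcal/mol. That count is mostly of cycloadditions, though, and a whole class of any kind can lie outside its margin. The 62 steps counted for this class have their median correction at +2.7 kcal/mol, and four in five of the corrections lie between +2.4 kcal/mol and +3.1 kcal/mol; the step told here stands over that range. For a further step of the class: add 2.7 kcal/mol to its electronic reaction energy to obtain the one with zero-point energy; margin 0.4 kcal/mol, that range's farthest reach from its median; the margins told here describe the correction's spread, not the reaction energy's accuracy. This step by the coarser rule: -15.7 kcal/mol, against -16.7 kcal/mol from the calculation, a gap of 1.0 kcal/mol, inside that rule's margin of 1.1 kcal/mol. By the class's median, -20.2 kcal/mol plus 2.7 kcal/mol, the estimate for this step is -17.5 kcal/mol: a gap of 0.8 kcal/mol to the computed -16.7 kcal/mol, outside the class's margin of 0.4 kcal/mol; here the class's rule comes nearer.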